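Notes on the drawing: `O=c1o[cH:3][cH:4][cH:6][c:1]1F.O=[N+]([O-])c1ccc([C:5]#[CH:9])cc1>>O=C1O[C@@H:3]2[CH:4]=[CH:6][C@@:1]1(F)[C:5](c1ccc([N+](=O)[O-])cc1)=[CH:9]2`. C1 carries the fluorine and sits next to the ring carbonyl carbon. C3 carries one hydrogen and sits next to the ring oxygen. On the alkyne, C5 carries the nitrophenyl group and C9 is the terminal carbon with its hydrogen. Two bonds form, C1-C5 and C3-C9. C6-C4 rises to a double bond, while C1-C6 and C4-C3 drop to single bonds and C5-C9 drops from a triple to a double bond.

The step drawn here, read from left to right, is a Diels-Alder reaction of a 2-pyrone with an alkyne.

The forecaster reasoned that the pyrone ring could trade its limited ring stabilization for two new sigma bonds and still end downhill. It reasoned that the bridged bicyclic product would eat into that gain. The forecaster thought that the nitrophenyl group should lower the alkyne's empty orbital and improve the orbital match with the diene. The forecaster judged that this pairing would still not be fast, and that the fluorine on C1 would add to the climb.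

Convention for these notes: the level is ωB97M-V/def2-TZVP//B3LYP-D3(BJ)/def2-SVP in the gas phase and the energies are given in electronic energy, unless something else is named; a barrier is counted from the separated molecules. The calculation finds a barrier in electronic energy above the separated molecules at ωB97M-V/def2-TZVP//B3LYP-D3(BJ)/def2-SVP in the gas phase that comes to 20.6 kcal/mol. The blind forecast of 27.0 kcal/mol for the barrier in electronic energy above the separated molecules at ωB97M-V/def2-TZVP//B3LYP-D3(BJ)/def2-SVP in the gas phase came out 6.4 kcal/mol too high.

Now the kinds of energy, one at a time. Zero-point energy is the vibrational energy that a molecule keeps even in its lowest vibrational state. With that term included, the step shows a barrier in electronic energy with zero-point energy above the separated molecules at ωB97M-V/def2-TZVP//B3LYP-D3(BJ)/def2-SVP in the gas phase that comes to 21.1 kcal/mol. Going from electronic energy to electronic energy with zero-point energy at B3LYP-D3(BJ)/def2-SVP in the gas phase moves the barrier, counted from the separated molecules, by 0.5 kcal/mol, which counts as about the same. Enthalpy comes next, with a barrier in enthalpy above the separated molecules at ωB97M-V/def2-TZVP//B3LYP-D3(BJ)/def2-SVP in the gas phase that comes to 20.8 kcal/mol. Going from electronic energy to enthalpy at B3LYP-D3(BJ)/def2-SVP in the gas phase moves the barrier, counted from the separated molecules, by 0.2 kcal/mol, which counts as about the same. Then harmonic free energy, where the step has a barrier in free energy (harmonic, 1 atm) above the separated molecules at ωB97M-V/def2-TZVP//B3LYP-D3(BJ)/def2-SVP in the gas phase that comes to 33.7 kcal/mol. Going from electronic energy to free energy (harmonic, 1 atm) at B3LYP-D3(BJ)/def2-SVP in the gas phase raises the barrier, counted from the separated molecules, by 13.1 kcal/mol. The treatment of the low modes brings a barrier in free energy (low modes after Grimme, 1 atm) above the separated molecules at ωB97M-V/def2-TZVP//B3LYP-D3(BJ)/def2-SVP in the gas phase that comes to 34.9 kcal/mol. Going from electronic energy to free energy (low modes after Grimme, 1 atm) at B3LYP-D3(BJ)/def2-SVP in the gas phase raises the barrier, counted from the separated molecules, by 14.3 kcal/mol. For the standard state, the harmonic treatment has a barrier in free energy (harmonic, 1 M) above the separated molecules at ωB97M-V/def2-TZVP//B3LYP-D3(BJ)/def2-SVP in the gas phase that comes to 31.8 kcal/mol. Its partner with the treated low modes has a barrier in free energy (low modes after Grimme, 1 M) above the separated molecules at ωB97M-V/def2-TZVP//B3LYP-D3(BJ)/def2-SVP in the gas phase that comes to 33.0 kcal/mol.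

What about the starting point of the count? The minimum where the two partners sit as a complex is a zero of its own. From there the computed path has a barrier in electronic energy above the complex of the two partners at ωB97M-V/def2-TZVP//B3LYP-D3(BJ)/def2-SVP in the gas phase that comes to 26.7 kcal/mol. The same zero in harmonic free energy gives a barrier in free energy (harmonic, 1 atm) above the complex of the two partners at ωB97M-V/def2-TZVP//B3LYP-D3(BJ)/def2-SVP in the gas phase that comes to 28.9 kcal/mol.

Now the distance between the two zeros. Counted from the complex of the two partners the barrier in electronic energy at B3LYP-D3(BJ)/def2-SVP in the gas phase is 8.4 kcal/mol higher than counted from the separated molecules. One caution: in a basis of this size each partner borrows the other's basis functions once the two are close, which lowers the complex and the transition state by a few kcal/mol against the separated molecules (basis-set superposition).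

Last, where the step leads. The path has a reaction energy of -29.0 kcal/mol in electronic energy between the minima at the two ends of the path at B3LYP-D3(BJ)/def2-SVP in the gas phase. The path also has a reaction energy of -33.4 kcal/mol in electronic energy between the minima at the two ends of the path at ωB97M-V/def2-TZVP//B3LYP-D3(BJ)/def2-SVP in the gas phase. The step has a reaction energy of -39.5 kcal/mol in electronic energy between the separate, relaxed molecules of the two sides at ωB97M-V/def2-TZVP//B3LYP-D3(BJ)/def2-SVP in the gas phase. The blind forecast of -28.0 kcal/mol for the reaction energy in electronic energy between the separate, relaxed molecules of the two sides at ωB97M-V/def2-TZVP//B3LYP-D3(BJ)/def2-SVP in the gas phase came out 11.5 kcal/mol too high.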